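Bonds to make and break, read straight off the drawing: `O=[C:2]=[CH:8]Cl.O=[C:4]=[CH:5]Cl>>O=[C:2]1[C@H:8](Cl)[C:4](=O)[C@@H:5]1Cl`. The step drawn here, read from left to right, is a [2+2] cycloaddition of two ketenes to a cyclobutane-1,3-dione.

Two bonds form: C8-C4 and C2-C5. Neither molecule loses a bond outright; C8-C2 drops to a single bond, and C5-C4 drops to a single bond too.

The two reactants are one compound drawn twice, a ketene whose terminal carbon carries one chlorine and one hydrogen. In the molecule with C2 and C8, C2 is doubly bonded to oxygen and doubly bonded to C8, and it carries nothing else. C8 holds the chlorine and the hydrogen. The other molecule repeats that arrangement under different labels: C4 has the oxygen and the double bond to C5, and C5 holds its own chlorine and hydrogen.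

Each new bond pairs an oxygen-bearing carbon of one molecule with a chlorine-bearing carbon of the other: C8 bonds to C4, and C5 bonds to C2. Read around the new four-membered ring, the atoms run C2, C8, C4, C5 and back to C2, which puts the two oxygen-bearing carbons across the ring from each other, and the two chlorine-bearing carbons across from each other as well. In the product, C2 and C4 are ring ketone carbons, each still with its carbon-oxygen double bond, and C8 and C5 are saturated ring carbons bearing one chlorine and one hydrogen each, both drawn as defined stereocentres.

On geometries from B3LYP-D3(BJ)/def2-SVP throughout: electronic energies in the gas phase, with barriers from the separated molecules. +4.9 kcal/mol: by so much this step's barrier moves from B3LYP-D3(BJ)/def2-SVP, 8.1 kcal/mol, to ωB97M-V/def2-TZVP, 13.0 kcal/mol. The class's own record, 99 steps computed alike: a median move of +4.6 kcal/mol, eight of ten from +3.6 kcal/mol to +5.9 kcal/mol: this step lies inside that span. In eight of ten or more of these steps the class's median, added to the barrier at B3LYP-D3(BJ)/def2-SVP, gave the barrier at ωB97M-V/def2-TZVP to within 1.3 kcal/mol: on a next step of the class computed alike allow for that much. For this step too the sum came within the allowance: 12.7 kcal/mol, 0.3 kcal/mol from its barrier at ωB97M-V/def2-TZVP.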